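Start with the drawn structures. The imine `[H]/[N:5]=[CH:4]\C(=O)C=O` has a double bond between C4 and N5. N5 carries one hydrogen; C4 carries one hydrogen and a ketone carbon, which in turn bears an aldehyde group. The partner is water, `[OH2:8]`, and the hydrogen that leaves O8 is called H8. The product is `O=CC(=O)[CH2:4][NH:5][OH:8]`, in which the former H8 sits on C4 and the hydroxyl oxygen O8 sits on N5.

Which bonds must change? C4-H8 forms and N5-O8 forms, while O8-H8 breaks. The drawn double bond C4-N5 drops to a single bond. The four reacting atoms C4, N5, O8 and H8 make up a ring of four atoms at the transition state.

What would one expect from these structures alone? The forecaster reasoned that the two carbonyl groups pull electron density out of the double bond. It reasoned that H8 would have to arrive at carbon much like a hydride, and that O8 would have to bond to a nitrogen that should be a poor electrophile. With the tight four-membered arrangement added, the forecaster expected a very high barrier.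

On the sequence, the forecaster thought that C4 would draw H8 across, so that O8-H8 should change ahead of C4-H8. It expected the closure onto nitrogen to trail the hydrogen shift, which would give the path two stages through its single saddle. The forecaster judged that the product should be no clear gain in stability over the reactants, and it expected the saddle to carry much of the reorganisation, so the transition state should be late.

Two conventions are needed for following the path: barriers are counted from the complex of the two partners; unless something else is named they are given in electronic energy, in the gas phase, at B3LYP-D3(BJ)/def2-SVP; and bond orders are Wiberg bond orders in the IAO basis.

Where do the atoms of the ring stand on the reactant side of the path? In the calculation, at 25% of the stretch of the path in which the bonds change the electronic energy at B3LYP-D3(BJ)/def2-SVP in the gas phase is 36.5 kcal/mol above the complex of the two partners, with C4-H8 at 2.02 Å (bond order 0.03), N5-O8 at 1.88 Å (0.24), O8-H8 at 0.98 Å (0.83).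

Now look at the same three contacts close to the product end, where H8 has to be found on carbon. There, at 96% of that stretch the energy is 37.7 kcal/mol, with C4-H8 at 1.11 Å (bond order 0.84), N5-O8 at 1.60 Å (0.95), O8-H8 at 1.84 Å (0.05).

How high is the top between these points? The saddle point stands for a barrier of 68.6 kcal/mol in electronic energy above the complex of the two partners at B3LYP-D3(BJ)/def2-SVP in the gas phase. A single-point energy on the same geometry yields a barrier of 72.8 kcal/mol in electronic energy above the complex of the two partners at ωB97M-V/def2-TZVP//B3LYP-D3(BJ)/def2-SVP in the gas phase. On the height, the blind forecast of 68.0 kcal/mol for the barrier in electronic energy above the complex of the two partners at B3LYP-D3(BJ)/def2-SVP in the gas phase was 0.6 kcal/mol too low, which counts as a hit.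

Where on the path does that top lie? The transition state comes at 65% of the stretch of the path in which the bonds change. The blind forecast that the transition state would be late does not hold: judged by how far the bond changes have come, the transition state is central.

Do the two new bonds change one after the other? The computed bond orders say that along the path C4-H8 lags behind N5-O8. So the forecast that the closure onto nitrogen would trail the hydrogen shift does not hold.

And the hydrogen transfer itself, the bond given up against the bond made? Here the blind forecast that O8-H8 would change before C4-H8 along the path stays open: the calculation does not settle it.

Last comes the shape of the path as a whole: the forecast that the path would run in two stages does not hold: along the path the bonds change in one stage.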